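Bonds to account for in `CS[C:8]1=[C:3](C)[C@H:6]2[CH:5]=[CH:2][C@@H:4]1[C:11](=O)[O:1]2>>O=[C:11]=[O:1].CS[c:8]1[cH:4][cH:2][cH:5][cH:6][c:3]1C`: C4-C11 and C6-O1 break, and no bond between separate atoms has to be made.

As drawn, from left to right, this step is a retro-Diels-Alder loss of carbon dioxide from the bicyclic adduct of a 2-pyrone and an alkyne.

Left side: one molecule, `CS[C:8]1=[C:3](C)[C@H:6]2[CH:5]=[CH:2][C@@H:4]1[C:11](=O)[O:1]2`. C8, C3, C6, C5, C2 and C4 make a six-membered carbon ring, with C8-C3 and C2-C5 drawn as double bonds. C4 and C6 are the bridgeheads, and the lactone bridge spans them: C11 sits on C4, O1 sits on C6, and C11 also carries the carbonyl oxygen. C4 and C6 each carry one hydrogen. C8 bears the methylthio group and C3 the methyl group.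

Right side: two molecules. `O=[C:11]=[O:1]` is C11 with O1 and the carbonyl oxygen, and O1-C11 rises to a double bond. `CS[c:8]1[cH:4][cH:2][cH:5][cH:6][c:3]1C` is a benzene ring with the methylthio group on C8, the methyl group on the neighbouring C3, and hydrogens on C4, C2, C5 and C6. Every bonded pair on the right is already bonded on the left. C4-C2, C4-C8, C5-C6 and C6-C3, drawn single on the left, gain double-bond character in the benzene ring. C2-C5 and C8-C3, drawn double on the left, are ring bonds of that same ring on the right.

Both levels are run on one set of geometries, from B3LYP-D3(BJ)/def2-SVP; the comparison is of electronic energies in the gas phase; by reaction energy is meant the difference between the separate, relaxed molecules of the two sides. The reaction energy of this step is -51.1 kcal/mol at B3LYP/def2-SVP, -45.6 kcal/mol at B3LYP-D3(BJ)/def2-SVP; that is a shift of +5.5 kcal/mol. Over 367 counted steps of this class, the median shift is +5.7 kcal/mol and eight of ten fall between +5.4 kcal/mol and +6.4 kcal/mol; this step is among those counted and lies inside that span. For a further step of this class, the class's rule gives that step's reaction energy at B3LYP-D3(BJ)/def2-SVP as the one at B3LYP/def2-SVP plus 5.7 kcal/mol, allowing 0.7 kcal/mol, that span's farthest reach from its median; the margin tells how well the one level can stand in for the other in this class, not how accurate either is. Worked on this step, -51.1 kcal/mol plus 5.7 kcal/mol makes -45.4 kcal/mol; at B3LYP-D3(BJ)/def2-SVP the calculation gives -45.6 kcal/mol; the two values lie 0.2 kcal/mol apart, inside the margin.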